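Start with what the forecaster could see: the structures, the bonds that change, the level and the medium, and what it was asked. It saw no number of the calculation, and for the next few lines neither do you. Here is the step as drawn: `C[Si](C)(C)C[C@@H:3]1[CH:5]=[CH:6][CH2:1][S@@:8](=O)[O:2]1>>C[Si](C)(C)C/[CH:3]=[CH:5]\[CH:6]=[CH2:1].O=[S:8]=[O:2]`. As drawn, from left to right, this step is a retro-hetero-Diels-Alder loss of sulfur dioxide from a sultine to a diene.

Read the drawing with me. The ring of the reactant holds six atoms: C1, C6, C5, C3, O2 and S8, in that order around it. C3 carries the trimethylsilylmethyl group, and C5 and C6 share the double bond of the ring. What has to happen? Two bonds break, C1-S8 and C3-O2. C1-C6 and C5-C3 each rise to a double bond, C6-C5 drops to a single bond, and O2-S8 rises to a double bond in the sulfur dioxide that leaves.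

What would you guess from that alone? The forecaster reasoned that a ring of this kind should give up its sulfur dioxide under mild heating. It argued that the silicon-bearing group on C3 would ease the electron deficiency developing there and keep the barrier from being higher. From that it guessed a single figure for the barrier. The forecaster expected C3-O2 to stretch strongly as charge was pulled toward O2. The forecaster reasoned that C1-S8 was longer and weaker to begin with and should be well stretched at the transition state. The forecaster pictured both bonds partly broken and the diene partly conjugated. The transition state should then sit in the middle of the path, neither distinctly early nor late.

Now to the calculation. How far do the two breaking bonds stretch? The carbon-sulfur bond runs from C1-S8 at 1.85 Å at the reactant end of the path to C1-S8 at 2.24 Å at the transition state. The forecast of 2.40 Å for C1-S8 was 0.16 Å too long. The carbon-oxygen bond runs from C3-O2 at 1.45 Å at the reactant end of the path to C3-O2 at 2.03 Å at the transition state. The forecast of 2.15 Å for C3-O2 was 0.12 Å too long, which counts as a hit.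

What motion carries the molecule across the saddle point? The optimised structure has a single imaginary frequency of 353i cm-1, and of the stretching of the two breaking bonds in the imaginary mode, C1-S8 makes up 30%. The path has a single stage.

For the bonding, note one convention: charges are IAO charges and bond orders are Wiberg bond orders in the IAO basis, at B3LYP-D3(BJ)/def2-SVP. Along the carbon chain, the saddle point shows C1-C6 with a bond order of 1.34 at the transition state, C5-C3 with a bond order of 1.35 and C6-C5 with a bond order of 1.49. The sulfur-oxygen link stands as O2-S8 with a bond order of 1.09. The two breaking bonds appear as C1-S8 with a bond order of 0.43 and C3-O2 with a bond order of 0.34. How far have they come? C1-S8 stands at 52% of its change in bond order, and C3-O2 stands at 63% of its change in bond order. The two breaking bonds have made 58% of their change in bond order on average, with a synchronicity of 0.90 at the transition state. As to where the saddle point lies on the path, the blind forecast that the transition state would be central holds: the transition state is central.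

What does it cost to get there? Unless something else is named, an energy here is an electronic energy at ωB97M-V/def2-TZVP on geometries from B3LYP-D3(BJ)/def2-SVP in the gas phase, and a barrier is counted from the reactant at its lowest located minimum. This step's numbers are for its endo transition state. Across the whole step, the calculation gives a 10.2 kcal/mol reaction energy in electronic energy between the separate, relaxed molecules of the two sides at ωB97M-V/def2-TZVP//B3LYP-D3(BJ)/def2-SVP in the gas phase. For the saddle point, the climb comes out as a barrier of 27.8 kcal/mol in electronic energy above the reactant at its lowest located minimum at ωB97M-V/def2-TZVP//B3LYP-D3(BJ)/def2-SVP in the gas phase. The blind forecast of 24.0 kcal/mol for the barrier in electronic energy above the reactant at its lowest located minimum at ωB97M-V/def2-TZVP//B3LYP-D3(BJ)/def2-SVP in the gas phase was 3.8 kcal/mol too low.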